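Let us put on the board only what the forecaster could see: the reactant `[H]/[N:2]=[CH:8]/C(N)[C:5](C)([OH:4])[C:3](C)=O`, the product `C[C:3](=O)[CH:8](C(N)[C:5](C)=[O:4])[NH2:2]`, the bonds that change, and nothing else. No length, no energy, no bond order was on view.

We read the drawing ourselves. C5 is a quaternary carbon that carries a methyl group, the hydroxyl group O4-H4 and the acetyl carbon C3. One carbon further along, past the carbon with the amino group, stands the imine C8 with its nitrogen N2. In the product the acetyl group stands on C8. That means C5-C3 breaks and C8-C3 forms. The hydroxyl hydrogen moves as well: O4-H4 breaks and N2-H4 forms. C5-O4 rises to a double bond, and C8-N2 drops to a single bond. The reacting atoms O4, C5, C3, C8, N2 and H4 close a ring of six atoms at the transition state.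

Now the reasoning from the structures alone. The forecaster pictured a closed loop of electrons around that ring, with the acetyl carbon travelling between the two carbons while the hydrogen crosses from oxygen to nitrogen. The forecaster argued that the migrating carbon would have to behave like an acyl anion, and it reasoned that nothing in the molecule would make that comfortable. It thought that a carbon-carbon bond would be given up before its replacement is in place, and that the hydrogen would have a long crossing to make. The forecaster expected a high climb on these counts. For the new carbon-carbon contact it expected a distance that should still be long at the saddle point, as for a carbon caught between two centres. The hydrogen should sit roughly midway, the forecaster reasoned, but closer to nitrogen since it judged nitrogen to be the better base. With making and breaking both in progress and neither complete, the forecaster expected a transition state in the middle of the path.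

We turn to the optimised saddle point and start with geometry. The migrating carbon comes out with C8-C3 measuring 2.34 Å at the transition state, against C8-C3 measuring 1.54 Å at the product end of the path. The blind forecast of 2.20 Å for C8-C3 at the transition state was 0.14 Å too short, which counts as a hit. The bond it leaves shows C5-C3 measuring 2.04 Å, where it began with C5-C3 measuring 1.55 Å at the reactant end of the path.

Then the hydrogen. We find N2-H4 measuring 1.07 Å at the transition state and O4-H4 measuring 1.61 Å. On the distance to nitrogen, the forecast of 1.35 Å for N2-H4 was 0.28 Å too long.

How high is the climb? A word on conventions comes beforehand: energies are given in electronic energy at ωB97M-V/def2-TZVP//B3LYP-D3(BJ)/def2-SVP in the gas phase, unless something else is named, and a barrier is counted from the minimum at the reactant end of the path. On the geometry's own functional the calculation has a 49.8 kcal/mol barrier in electronic energy above the minimum at the reactant end of the path at B3LYP-D3(BJ)/def2-SVP in the gas phase. A second functional puts it at a 56.6 kcal/mol barrier in electronic energy above the minimum at the reactant end of the path at M06-2X/def2-TZVP//B3LYP-D3(BJ)/def2-SVP in the gas phase. The reference value is a 56.2 kcal/mol barrier in electronic energy above the minimum at the reactant end of the path at ωB97M-V/def2-TZVP//B3LYP-D3(BJ)/def2-SVP in the gas phase. The blind forecast of 39.0 kcal/mol for the barrier in electronic energy above the minimum at the reactant end of the path at ωB97M-V/def2-TZVP//B3LYP-D3(BJ)/def2-SVP in the gas phase was 17.2 kcal/mol too low. Across the whole step we have a reaction energy of -5.9 kcal/mol in electronic energy between the minima at the two ends of the path at ωB97M-V/def2-TZVP//B3LYP-D3(BJ)/def2-SVP in the gas phase.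

What remains is where on the path this saddle point stands, and for that we need bond orders. Here the bond orders are of Wiberg's kind, in the IAO basis and the charges are IAO charges, at B3LYP-D3(BJ)/def2-SVP. For the hydrogen pair, O4-H4 has covered 81% of the way to its product bond order at the transition state, and N2-H4 has covered 78% of the way to its product bond order. For the carbon pair, C5-C3 has covered 54% of the way to its product bond order, and C8-C3 has covered 24% of the way to its product bond order. Over the ring, the four forming and breaking bonds have made 59% of their change in bond order on average, and we note a synchronicity of 0.77 at the transition state. As to position, the blind forecast that the transition state would be central holds: the transition state is central.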